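Question: for the step `CC[C:4]#[C:5]CC.C[BH:8]C>>CC/[C:4](=[CH:5]\CC)[B:8](C)C`, how high is the barrier, how long are the changing bonds at the transition state, and where does that transition state stand along the path?

On seeing the structures, the forecaster thought that the boron atom would be electrophilic and would reach for the pi system of the triple bond. It reasoned that the ethyl groups would mildly raise the energy of that pi system and that this should help the boron engage it. The forecaster judged that the two methyl groups would leave the boron moderately Lewis acidic. It pictured a pi-complex of the two molecules ahead of the saddle point. The forecaster expected a strongly exothermic step, since two strong sigma bonds should replace a weak pi bond and a boron-hydrogen bond. It reasoned that a real barrier should still remain above the complex. The forecaster reasoned that bond formation to boron would lead and that the hydrogen transfer would lag. It concluded that the transition state should be asymmetric and early on the overall coordinate. The forecaster expected C4-B8 to stay substantially stretched relative to the product. It expected B8-H8 to be only modestly elongated from its normal length.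

Now the answer, one question at a time. The step drawn here, read from left to right, is a hydroboration of an alkyne by a free monomeric borane, boron and hydrogen adding to one side over four centres. Partner A is `CC[C:4]#[C:5]CC`, which bears C4 and C5, and partner B is `C[BH:8]C`, which bears H8 and B8. Both C4 and C5 carry an ethyl group, and B8 carries two methyl groups besides H8. In the drawn product each of these two carbons keeps its ethyl group, one gains the boron and the other gains the hydrogen. C4-B8 forms, C5-H8 forms and B8-H8 breaks, while C4-C5 drops to a double bond. For all that comes next, energies are given in electronic energy at ωB97M-V/def2-TZVP//B3LYP-D3(BJ)/def2-SVP in the gas phase, unless something else is named, and a barrier is counted from the complex of the two partners.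

Which pair of frontier orbitals stands closest in energy? Partner A has the HOMO of partner A at -6.7 eV at B3LYP-D3(BJ)/def2-SVP and the LUMO of partner A at 1.1 eV at B3LYP-D3(BJ)/def2-SVP. Partner B has the HOMO of partner B at -8.3 eV at B3LYP-D3(BJ)/def2-SVP and the LUMO of partner B at -0.7 eV at B3LYP-D3(BJ)/def2-SVP. The gap from the HOMO of partner B to the LUMO of partner A at B3LYP-D3(BJ)/def2-SVP, 9.5 eV, is larger than the gap from the HOMO of partner A to the LUMO of partner B at B3LYP-D3(BJ)/def2-SVP, 6.0 eV.

How long is the new bond to boron at the saddle point? The bond ends with a C4-B8 distance of 1.57 Å at the product end of the path. The optimised saddle point has a C4-B8 distance of 1.73 Å at the transition state. The forecast of 2.05 Å for C4-B8 was 0.32 Å too long.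

And the bond that boron gives up? The path starts from a B8-H8 distance of 1.21 Å at the reactant end of the path. The same saddle point holds a B8-H8 distance of 1.26 Å at the transition state. The forecast of 1.32 Å for B8-H8 was 0.06 Å too long, which counts as a hit.

Where does the migrating hydrogen stand with respect to its new carbon? The path ends with a C5-H8 distance of 1.10 Å at the product end of the path, and the saddle point has a C5-H8 distance of 1.77 Å at the transition state.

How far have the bonds come by this point? The charges are IAO charges and the bond orders are of Wiberg's kind, in the IAO basis, at B3LYP-D3(BJ)/def2-SVP. The saddle point carries C4-B8 with a bond order of 0.59 at the transition state and C5-H8 with a bond order of 0.15. Beside these stand B8-H8 with a bond order of 0.73 and C4-C5 with a bond order of 2.16. C4-B8 has covered 53% of the way to its product bond order, and C5-H8 has covered 16% of the way to its product bond order. B8-H8 has covered 24% of the way to its product bond order, and on average the three forming and breaking bonds stand at 31% of their change in bond order. On the position of the saddle point along the path, the blind forecast that the transition state would be early holds: this is an early transition state. Bond by bond, at the transition state, C4-B8 is further along than C5-H8, and at the transition state, B8-H8 is less advanced than C4-B8. The path has a single stage.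

Where has the charge gone at that point? Partner A has given up 0.25 e of charge at the transition state, and partner B has taken up 0.25 e of charge at the transition state. On the boron atom the calculation has 0.19 e on B8 at the reactant end of the path and 0.02 e on B8 at the transition state. The carbon that receives the hydrogen carries -0.04 e on C5 at the reactant end of the path and 0.08 e on C5 at the transition state.

What energy belongs to the whole step? It comes with a -39.2 kcal/mol reaction energy in electronic energy between the minima at the two ends of the path at ωB97M-V/def2-TZVP//B3LYP-D3(BJ)/def2-SVP in the gas phase.

What do continuum media do to the height of the saddle point? Going from the gas phase to the SMD (solvation model based on density) continuum model of acetonitrile at B3LYP-D3(BJ)/def2-SVP, in electronic energy, moves the barrier, counted from the separated molecules, by 0.5 kcal/mol, which counts as about the same. Going from the gas phase to the SMD (solvation model based on density) continuum model of toluene at B3LYP-D3(BJ)/def2-SVP, in electronic energy, moves the barrier, counted from the separated molecules, by 0.5 kcal/mol, which counts as about the same.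

How high, finally, is the saddle point above the complex? On the geometries optimised at B3LYP-D3(BJ)/def2-SVP, the saddle point's and those of the minima on both sides, the barrier in electronic energy above the complex of the two partners in the gas phase comes to 4.6 kcal/mol at B3LYP-D3(BJ)/def2-SVP, 5.1 kcal/mol at M06-2X/6-31G(d), 0.6 kcal/mol at PBE0-D3(BJ)/def2-TZVP, 5.6 kcal/mol at ωB97X-D/def2-TZVP and 5.3 kcal/mol at ωB97M-V/def2-TZVP. The blind forecast of 10.0 kcal/mol for the barrier in electronic energy above the complex of the two partners at ωB97M-V/def2-TZVP//B3LYP-D3(BJ)/def2-SVP in the gas phase was 4.7 kcal/mol too high.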